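How high is the barrier for `c1(N)nc[n:2]c2nc(nn12)-c1c(F)cc(cc1)Cl.O=C(NC)[CH2:5][Cl:3]>>n1c[n+:2](c2nc(nn2c1N)-c1ccc(Cl)cc1F)[CH2:5]C(=O)NC.[Cl-:3]`, and what do the two changing bonds look like at the saddle point?

Let us take it patiently. On seeing the structures, the forecaster thought that two neutral partners would turn into a cation and a chloride ion. It reasoned that nothing but the attraction within the developing ion pair would stabilise the separating charges. It expected a late transition state with much of the charge developed. The forecaster judged N2 to be a poor nucleophile in an electron-poor fused ring system. It thought the amino group would help only a little. The forecaster argued that the amide carbonyl would make C5 a better electrophile than a simple alkyl chloride. It expected the amide nitrogen-hydrogen and the ring carbon-hydrogen next to N2 to lean toward the departing chloride. It thought these contacts would offset part of the cost of separating the charges. The forecaster concluded that the weak nucleophile would limit that gain, so the barrier should stand somewhat below an unactivated case. For the transition state, the forecaster expected C5-Cl3 to be stretched well beyond its normal length. It expected N2-C5 to be fairly advanced and slightly looser than in a simple methyl case, because the activated carbon would need less push.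

Now look at the drawn structures again: N2-C5 forms and C5-Cl3 breaks.

As drawn, the step is an SN2 attack on an alkyl halide by the ring nitrogen of a pyridine-type heteroarene.

The neural network potential OrbMol v2 provided geometries and energies.

Throughout, the measure is gas-phase free energy (Grimme's treatment of low modes, 1 atm and 298 K), from the two partners' complex, if nothing else is said.

For the step as drawn, the computation gives a 38.3 kcal/mol barrier. The blind forecast of 29.0 kcal/mol for the barrier was 9.3 kcal/mol too low. The path was traced from one starting conformer.

Next, the geometry around the central carbon. Here Wiberg bond orders and charges were computed with GFN2-xTB. The saddle point has N2-C5-Cl3 at 173° at the saddle. How far have the two bonds changed there? The computed structure carries N2-C5 with a bond order of 0.45 at the saddle and C5-Cl3 with a bond order of 0.41. Across the two partners, the substrate has given up charge at the transition state, and the chloroacetamide has taken up charge at the transition state.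

Now the lengths. For the carbon-chlorine bond, the computation shows C5-Cl3 of length 1.79 Å at the start of the path, and beside it stands C5-Cl3 measuring 2.44 Å at the saddle point. The guess of 2.35 Å for C5-Cl3 turned out 0.09 Å too short. Across the new bond, the optimised structures give N2-C5 at 1.47 Å at the product end of the path and N2-C5 measuring 1.87 Å at the transition state. The guess of 1.95 Å for N2-C5 turned out 0.08 Å too long. The potential approximates ωB97M-V/def2-TZVPD.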